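Two partners of one kind meet the same alkyne, `C#CCF`. One is the isopropyl member, `[CH2-:9]/[N+:4](C)=[CH:8]\C(C)C`; the other is the phenyl member, `[CH2-:9]/[N+:4](C)=[CH:8]\c1ccccc1`. Each is an azomethine ylide with a methyl group on N4, and the two differ only in the group on C8. The reaction as drawn for the isopropyl member is `CC(C)/[CH:8]=[N+:4](/C)[CH2-:9].FC[C:3]#[CH:1]>>CC(C)[C@H:8]1[N:4](C)[CH2:9][C:3](CF)=[CH:1]1`.

Where does the change sit? C8 and C9 are the two ends of the ylide, both joined to N4. C8 carries the varied group and one hydrogen, and C9 is a bare methylene end. On the alkyne, C3 bears the fluoromethyl group and C1 a hydrogen. Two bonds form, C8-C1 and C9-C3, and a ring of five atoms closes. C8-N4, drawn double in the ylide, drops to a single bond. C1-C3 is drawn triple in the alkyne and double in the product. The varied group therefore stands on an atom that gains a bond.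

What should such a group do? The forecaster reasoned that the phenyl group would be conjugated with the ylide and would spread its negative charge over the ring. The forecaster argued that this ylide would be a weaker donor toward the alkyne. That conjugation should stabilise the reactant and should be partly lost as C8 bends on the way to the transition state. The isopropyl group should act as a mild inductive donor with nothing to lose on bending. The forecaster concluded that the isopropyl member would have the lower barrier and put a size on the gap.

Here the level is ωB97M-V/def2-TZVP//B3LYP-D3(BJ)/def2-SVP in the gas phase, energies are told in electronic energy and a barrier is measured from the separated molecules, save where something else is named. On the order of the two members, the blind forecast that the isopropyl member would have the lower barrier holds: the barrier in electronic energy above the separated molecules at ωB97M-V/def2-TZVP//B3LYP-D3(BJ)/def2-SVP in the gas phase for the phenyl member, -1.1 kcal/mol, is higher than that for the isopropyl member, -3.2 kcal/mol. The blind forecast of 2.5 kcal/mol for the gap by which the isopropyl member would lie below the other, both barriers taken in electronic energy above the separated molecules at ωB97M-V/def2-TZVP//B3LYP-D3(BJ)/def2-SVP in the gas phase, came out 0.4 kcal/mol too large, which counts as a hit. In the calculation, the barrier in electronic energy above the separated molecules at ωB97M-V/def2-TZVP//B3LYP-D3(BJ)/def2-SVP in the gas phase of the isopropyl member lies 2.1 kcal/mol below that of the phenyl member.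

What do the two saddle points look like? The group stands on C8. The bond to ask about next is the one that C8 gains. C8-C1 at the transition state of the isopropyl member, 2.51 Å, is longer than that bond at the transition state of the phenyl member, 2.45 Å.

And at the methylene end, where nothing was changed? C9-C3 at the transition state of the isopropyl member, 2.59 Å, is longer than that bond at the transition state of the phenyl member, 2.48 Å. Set the two bonds of one member side by side: C8-C1 at the transition state of the phenyl member, 2.45 Å, and C9-C3, 2.48 Å, are about the same. In the isopropyl member, C9-C3 at the transition state of the isopropyl member, 2.59 Å, is longer than C8-C1, 2.51 Å.

How far have these bonds come? By bond order is meant the Wiberg bond order in the IAO basis, at B3LYP-D3(BJ)/def2-SVP. The mean share of their change in bond order that the two forming bonds have made at the transition state of the phenyl member, 19%, and that at the transition state of the isopropyl member, 15%, are about the same. At the transition state of the phenyl member, C8-C1 and C9-C3 are about equally far along, and at the transition state of the isopropyl member, C8-C1 and C9-C3 are about equally far along. The calculation puts the evenness of the change at a synchronicity of 0.98 at the transition state of the phenyl member, beside a synchronicity of 0.93 at the transition state of the isopropyl member. As for the place on the path, the transition state is early in both members.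

Where does the step end? The reaction energy in electronic energy between the separate, relaxed molecules of the two sides at ωB97M-V/def2-TZVP//B3LYP-D3(BJ)/def2-SVP in the gas phase for the isopropyl member, -89.7 kcal/mol, is lower than that for the phenyl member, -88.1 kcal/mol. The method used for the geometries has its own barriers: the barrier in electronic energy above the separated molecules at B3LYP-D3(BJ)/def2-SVP in the gas phase for the isopropyl member, -5.7 kcal/mol, is lower than that for the phenyl member, -2.7 kcal/mol.

And does the C9-C3 distance at the transition state go along with the barrier in this pair?

In this pair the lower barrier in electronic energy above the separated molecules at ωB97M-V/def2-TZVP//B3LYP-D3(BJ)/def2-SVP in the gas phase goes with the longer C9-C3 distance at the transition state.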